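The forecaster thought at once of the ring. I write the step down as drawn: `OC([c:2]1[cH:5][c:9](ccc1)OC[C@H](Cn1cnc2c1cccc2)O)=O.[CH3:6]>>c1cc2c(n(C[C@@H](CO[C:9]3C=CC=[C:2]([C@@H:5]3[CH3:6])C(O)=O)O)cn2)cc1`. In kind, the step is an addition of a small carbon radical to a carbon of a six-membered aromatic ring.

I read the labels and commit to them. C6 is the carbon of the methyl radical. C5 is a ring carbon that carries hydrogen. One neighbour of C5 is C2, which bears the carboxylic acid group. The other neighbour is C9, which bears the ether oxygen. The chain on that oxygen carries a hydroxyl group and ends in a fused ring system. One bond forms, C5-C6. No bond breaks. In the product, C9-C5 and C2-C5 are drawn as single bonds. C5 carries both hydrogen and C6 there.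

Now I retrace the forecaster's reasoning. The forecaster reasoned that the ring would give up its aromatic stabilisation to make the new bond. It reasoned that this loss would be the main cost. The forecaster expected the forming sigma bond to repay that cost only in part at the transition state. So a real barrier should remain. The forecaster expected the unpaired electron of the product to spread over C2 and C9. It reasoned that the carboxylic acid group could delocalise that spin and that the ether oxygen could donate a lone pair into it. The forecaster concluded that this pairing should stabilise the product and that part of the benefit should reach the transition state. The forecaster assumed that polar effects would be small for a nearly neutral methyl radical. The forecaster guessed a barrier from these points. The forecaster expected an early transition state and guessed the C5-C6 length from that picture.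

I turn to the calculation and take one item at a time. Gas-phase electronic energy is meant, counted from the separate molecules. The neural network potential OrbMol v2 gave both energies and geometries.

How high is the step? The computation yields a barrier of 5.3 kcal/mol. The blind guess of 7.5 kcal/mol for the barrier turned out 2.2 kcal/mol too high. The path was followed from one starting conformer.

I move to the balance of the two sides. Next comes a reaction energy of -22.5 kcal/mol between the separate, relaxed molecules of the two sides.

Now the geometry, and I begin with the ring. The optimised structures have C9-C5 of length 1.39 Å at the reactant end and C2-C5 at 1.39 Å at the path's reactant end. I set beside them C9-C5 at 1.41 Å at the saddle and C2-C5 at 1.41 Å in the transition state. The third picture holds C9-C5 at 1.50 Å at the path's end and C2-C5 at 1.50 Å at the product end of the path.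

What about the new bond? The product holds C5-C6 at 1.55 Å at the path's product end. The saddle point shows C5-C6 of length 2.24 Å in the transition structure. The guess of 2.27 Å for C5-C6 came out 0.03 Å too long. The potential approximates ωB97M-V in def2-TZVPD. A fit to DFT on related steps raised the energy of the separated reactants by four tenths of a kcal/mol.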